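`[CH2:6]=[S+:4][O-:2].C[C:3](C)=[CH:5]C=O>>C[C:3]1(C)[O:2][S:4][CH2:6][C@H:5]1C=O`

`[CH2:6]=[S+:4][O-:2].C[C:3](C)=[CH:5]C(F)(F)F>>C[C:3]1(C)[O:2][S:4][CH2:6][C@@H:5]1C(F)(F)F`

The two reactions drawn here belong to one class: read from left to right, each is a 1,3-dipolar cycloaddition of a sulfine (a thiocarbonyl oxide) to an alkene.

The formyl member and the trifluoromethyl member start from the same sulfine, `[CH2:6]=[S+:4][O-:2]`. Its methylene carbon C6 is double-bonded to S4, which bears a formal positive charge and is joined to O2, which bears a formal negative charge. The alkene partner is `C[C:3](C)=[CH:5]C=O` in the formyl member and `C[C:3](C)=[CH:5]C(F)(F)F` in the trifluoromethyl member. In each alkene, C3 carries two methyl groups and is double-bonded to C5, which carries one hydrogen and the group that differs. Two bonds form in each reaction: C6-C5 and O2-C3. C6-S4 drops to a single bond, and C5-C3 drops to a single bond. The one group that is changed stands on C5: a formyl group in the formyl member, a trifluoromethyl group in the trifluoromethyl member. It therefore sits directly on a reacting atom, the carbon that gains the new bond to C6. Each product is a five-membered ring running through O2, S4, C6, C5 and C3, with no formal charges. C3 keeps its two methyl groups, and C5 keeps its hydrogen and the changed group.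

All barriers here are electronic energies from one level, B3LYP-D3(BJ)/def2-SVP; for either member a barrier is the height above the separated molecules; a gap is called only where it is larger than 1.0 kcal/mol; the energies in both media rest on the geometries optimised in the gas phase.

The barriers in the gas phase are 7.4 kcal/mol for the formyl member and 5.7 kcal/mol for the trifluoromethyl member; the trifluoromethyl member's is the lower by 1.7 kcal/mol.

The formyl member comes to a barrier of 8.1 kcal/mol in a conductor-like polarizable continuum model of toluene, the trifluoromethyl member to one of 7.1 kcal/mol: the two lie 1.0 kcal/mol apart, too close to call.

The formyl member's barrier moves by +0.7 kcal/mol from the gas phase to the conductor-like model of toluene, the trifluoromethyl member's by +1.4 kcal/mol; the trifluoromethyl member's barrier less the formyl member's makes a gap of -1.7 kcal/mol before the change and of -1.0 kcal/mol after, a move of 0.7 kcal/mol.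

For the 436 pairs counted in this class, which 356 reactions make up, 1.2 kcal/mol is the median size of a barrier's move and 0.3 kcal/mol that of a gap's; eight of ten gaps move by 0.6 kcal/mol or less; where the gap is called in the gas phase, in 297 pairs, the order holds in the conductor-like model of toluene in 272, turns in none and is too close to call in 25; this pair is one of those counted.

For a further pair of this class, carry the gap over from the gas phase to the conductor-like model of toluene unchanged and allow 0.6 kcal/mol, which covers eight cases of ten; against a gap's 0.3 kcal/mol, a barrier's own median move is 1.2 kcal/mol: twice as much or more; these numbers leave aside how near the continuum model comes to the truth.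

This pair's gap moves by 0.7 kcal/mol, beyond the 0.6 kcal/mol that eight of ten keep; and the order that is called in the gas phase cannot be called in the conductor-like model of toluene.

How often such an estimate holds was counted on some computed cases of the class; for further cases it may hold less often.

The def2-SVP basis is too small for the bonds of oxidised sulfur. On the same geometries the more reliable ωB97M-V/def2-TZVP gives gas-phase barriers of 16.4 kcal/mol for the formyl member and 17.0 kcal/mol for the trifluoromethyl member. By those values the two barriers are too close to rank. In toluene, by the same solvent shifts as above, they become 17.1 kcal/mol for the formyl member and 18.4 kcal/mol for the trifluoromethyl member, so there the formyl member has the lower barrier.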